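Look at the left side of `COc1ccc(-c2cc3[c:3]([C:4](=[O:2])[O-:8])[n:7][o:6][c:1]3cc2F)cc1>>COc1ccc(-c2cc([C:3]#[N:7])[c:1]([O-:6])cc2F)cc1.[C:4](=[O:2])=[O:8]`. C3 is a carbon of the five-membered ring, and it carries C4, the carbon of a carboxylate group whose oxygens are O2 and O8, with the formal negative charge on O8. Next to C3 stands N7, and N7 is bonded to O6, which sits on C1 of the benzene ring. That ring also bears a fluorine and a methoxyphenyl group on neighbouring carbons. Now the right side. C3 and N7 form the cyano group, O6 stays on C1 and carries the negative charge, and C4 leaves with O2 and O8 as carbon dioxide. So two bonds break, C4-C3 and N7-O6.

As drawn, from left to right, this step is a Kemp decarboxylation, in which a 1,2-benzisoxazole-3-carboxylate loses carbon dioxide as the N-O bond breaks, drawn as one step.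

How high is its barrier? You have one saddle point, so how many numbers can you quote for it, and how far apart do they lie?

Begin with the convention: what follows is electronic energy at ωB97M-V/def2-TZVP on geometries from B3LYP-D3(BJ)/ma-def2-SVP (with p functions on hydrogen) in a conductor-like polarizable continuum model of acetonitrile, with each barrier counted from the reactant at its lowest located minimum, wherever nothing else is named; the geometries were optimised in that medium too. On that footing the step has a barrier of 26.8 kcal/mol above the reactant at its lowest located minimum, in electronic energy at ωB97M-V/def2-TZVP//B3LYP-D3(BJ)/ma-def2-SVP (with p functions on hydrogen) in a conductor-like polarizable continuum model of acetonitrile.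

Now climb the ladder of energies. Zero-point energy is the vibrational energy that a molecule keeps even at absolute zero. With that term included, the step has a barrier of 24.0 kcal/mol above the reactant at its lowest located minimum, in electronic energy with zero-point energy at ωB97M-V/def2-TZVP//B3LYP-D3(BJ)/ma-def2-SVP (with p functions on hydrogen) in a conductor-like polarizable continuum model of acetonitrile. What about enthalpy? Here you read a barrier of 24.5 kcal/mol above the reactant at its lowest located minimum, in enthalpy at ωB97M-V/def2-TZVP//B3LYP-D3(BJ)/ma-def2-SVP (with p functions on hydrogen) in a conductor-like polarizable continuum model of acetonitrile. And free energy? The step shows a barrier of 23.5 kcal/mol above the reactant at its lowest located minimum, in free energy (harmonic, 1 atm) at ωB97M-V/def2-TZVP//B3LYP-D3(BJ)/ma-def2-SVP (with p functions on hydrogen) in a conductor-like polarizable continuum model of acetonitrile. What do the low modes and the standard state do? Change both and the step has a barrier of 23.6 kcal/mol above the reactant at its lowest located minimum, in free energy (low modes after Grimme, 1 M) at ωB97M-V/def2-TZVP//B3LYP-D3(BJ)/ma-def2-SVP (with p functions on hydrogen) in a conductor-like polarizable continuum model of acetonitrile.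

Next, keep the geometries and change the functional. The barrier in electronic energy above the reactant at its lowest located minimum in a conductor-like polarizable continuum model of acetonitrile, always with the saddle point and the minima on both sides as optimised at B3LYP-D3(BJ)/ma-def2-SVP (with p functions on hydrogen), comes to 19.2 kcal/mol at B3LYP-D3(BJ)/ma-def2-SVP (with p functions on hydrogen), 28.0 kcal/mol at M06-2X/def2-TZVP, 23.3 kcal/mol at PBE0-D3(BJ)/def2-TZVP, 25.6 kcal/mol at ωB97X-D/def2-TZVP and 26.8 kcal/mol at ωB97M-V/def2-TZVP.

And the medium? Going from the gas phase to a conductor-like polarizable continuum model of acetonitrile at B3LYP-D3(BJ)/ma-def2-SVP (with p functions on hydrogen), both on the geometries optimised in a conductor-like polarizable continuum model of acetonitrile, in electronic energy, raises the barrier, counted from the reactant at its lowest located minimum, by 12.6 kcal/mol.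

Where does the step lead? The step has a reaction energy that comes to -27.2 kcal/mol between the minima at the two ends of the path, in electronic energy at ωB97M-V/def2-TZVP//B3LYP-D3(BJ)/ma-def2-SVP (with p functions on hydrogen) in a conductor-like polarizable continuum model of acetonitrile. The step shows a reaction energy that comes to -25.8 kcal/mol between the minima at the two ends of the path, in electronic energy at B3LYP-D3(BJ)/ma-def2-SVP (with p functions on hydrogen) in a conductor-like polarizable continuum model of acetonitrile.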